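Which bonds change in `C[C:9]#[N+:3][O-:6].CC[C:1]#[C:5]C>>CC[c:1]1[c:9](C)[n:3][o:6][c:5]1C`, and what does this step tell about a further step of its class? In `C[C:9]#[N+:3][O-:6]` a methyl group sits on C9, and C9 is triple-bonded to N3, which carries a formal positive charge and bears O6 with a formal negative charge. In `C[C:5]#[C:1]CC` an ethyl group sits on C1 and a methyl group on C5, at the two ends of the triple bond. As drawn, from left to right, this step is a 1,3-dipolar cycloaddition of a nitrile oxide to an alkyne. The product `CC[c:1]1[c:9](C)[n:3][o:6][c:5]1C` is an isoxazole, a five-membered ring of C1, C9, N3, O6 and C5. Two bonds are new on the product side: C9-C1 forms between the carbon end of the nitrile oxide and the ethyl-bearing alkyne carbon, and O6-C5 forms between the oxygen end and the methyl-bearing alkyne carbon. On the product side, C9-N3 and C1-C5 are ring bonds. The formal charges on N3 and O6 are gone, and O6 has two ring neighbours, N3 and C5. Both levels are run on one set of geometries, from B3LYP-D3(BJ)/def2-SVP; the comparison is of electronic energies in the gas phase; reaction energies are differences between the separate, relaxed molecules of the two sides. For this step the calculation gives a reaction energy of -79.3 kcal/mol at B3LYP-D3(BJ)/def2-SVP and of -82.9 kcal/mol at ωB97M-V/def2-TZVP; the shift is -3.6 kcal/mol. Among the 231 steps counted for this class, the median shift is -3.5 kcal/mol and eight of ten fall between -4.5 kcal/mol and -2.6 kcal/mol; this step, one of those counted, lies inside that span. As to a further step of the class, take 3.5 kcal/mol off the value at B3LYP-D3(BJ)/def2-SVP, and the result estimates that step's reaction energy at ωB97M-V/def2-TZVP, give or take 1.0 kcal/mol (how far that span reaches from its median); what the margin covers is the shift's spread among the counted steps, not the error of either level. For this step the rule yields -79.3 kcal/mol less 3.5 kcal/mol, that is -82.8 kcal/mol; the value computed at ωB97M-V/def2-TZVP is -82.9 kcal/mol, 0.1 kcal/mol away, inside the margin.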